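A: The forecaster thought at once of the five-membered ketone ring on the left of this step. The step as drawn is `COc1ccc([C:6]2=[CH:9][C@H:5](C)[C:7](=[O:8])[CH2:3]2)cc1>>COc1ccc([C:6](/[CH:9]=[CH:5]/C)=[CH2:3])cc1.[C-:7]#[O+:8]`. The step drawn here, read from left to right, is a cheletropic loss of carbon monoxide from a cyclic ketone to a diene.

B: What does the ring hold, atom by atom?

A: C7 is the carbonyl carbon, double-bonded to O8 and joined to C3 and C5. C3 is a methylene carbon, C5 carries the methyl group and one hydrogen, C9 carries one hydrogen, and C6 carries the para-methoxyphenyl group. C6 and C9 share the double bond of the ring.

B: Which bonds have to change?

A: C5-C7 and C3-C7 break, and C7 leaves with O8 as carbon monoxide. On the product side C5-C9 rises to a double bond, C6-C3 rises to a double bond, C7-O8 rises to a triple bond, and C9-C6 drops to a single bond.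

B: What did the forecaster make of the cost?

A: The forecaster reasoned that the two carbon-carbon bonds would have to loosen substantially before the new diene paid much back. It thought the aryl group on C6 and the methyl group on C5 would help somewhat. The barrier should then lie somewhat under that of the unsubstituted parent.

B: Could those substituents also tell the two breaking bonds apart?

A: The forecaster reasoned that both bonds should stretch to a similar degree, with C3-C7 slightly longer than C5-C7. It argued that breaking C3-C7 would put the new double bond directly on the aryl-bearing C6.

B: And the overall look of the saddle point?

A: The forecaster pictured the diene as only partly formed there. It concluded that the transition state should be central.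

B: Then to the calculation. What kind of path does it find?

A: The path has a single stage, and the saddle point has a single imaginary frequency of 489i cm-1.

B: What does the whole step cost?

A: Barriers are counted from the reactant at its lowest located minimum; unless something else is named they are given in electronic energy, in the gas phase, at ωB97M-V/def2-TZVP//B3LYP-D3(BJ)/def2-SVP. The step as a whole comes with a reaction energy of 25.3 kcal/mol in electronic energy between the separate, relaxed molecules of the two sides at ωB97M-V/def2-TZVP//B3LYP-D3(BJ)/def2-SVP in the gas phase.

B: And the climb to the saddle point, level by level?

A: With the saddle point and the minima on both sides kept as optimised at B3LYP-D3(BJ)/def2-SVP, the barrier in electronic energy above the reactant at its lowest located minimum in the gas phase comes to 53.0 kcal/mol at B3LYP-D3(BJ)/def2-SVP, 51.5 kcal/mol at B3LYP/6-31G(d), 53.0 kcal/mol at M06-2X/6-311+G(d,p), 57.5 kcal/mol at ωB97X-D/6-311+G(d,p) and 55.2 kcal/mol at ωB97M-V/def2-TZVP. The blind forecast of 42.0 kcal/mol for the barrier in electronic energy above the reactant at its lowest located minimum at ωB97M-V/def2-TZVP//B3LYP-D3(BJ)/def2-SVP in the gas phase was 13.2 kcal/mol too low.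

B: Now the geometry. Start with the bond to the methyl-bearing carbon.

A: The path starts with C5-C7 measuring 1.54 Å at the reactant end of the path and reaches C5-C7 measuring 2.18 Å at the transition state. The forecast of 2.15 Å for C5-C7 was 0.03 Å too short, which counts as a hit.

B: The methylene side?

A: Here the path starts with C3-C7 measuring 1.53 Å at the reactant end of the path and reaches C3-C7 measuring 2.06 Å at the transition state. The forecast of 2.25 Å for C3-C7 was 0.19 Å too long.

B: Side by side, and in the motion across the saddle point?

A: C5-C7 at the transition state, 2.18 Å, is longer than C3-C7, 2.06 Å. The forecaster's guess that C3-C7 would be the longer of the two did not hold. Of the stretching of the two breaking bonds in the imaginary mode, C5-C7 makes up 38%. For the bonding itself, the charges are IAO charges and the bond orders are of Wiberg's kind, in the IAO basis, at B3LYP-D3(BJ)/def2-SVP.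

B: What do the ring and the departing carbonyl look like on that footing?

A: The saddle point carries a C5-C9 bond order of 1.42 at the transition state, a C6-C3 bond order of 1.35 and a C9-C6 bond order of 1.37. The carbonyl shows a C7-O8 bond order of 2.24. Its carbon appears as C7 with a charge of 0.39 e at the reactant end of the path and as C7 with a charge of 0.20 e at the transition state.

B: And the two breaking bonds?

A: The saddle point has a C5-C7 bond order of 0.37 and a C3-C7 bond order of 0.45. C5-C7 has covered 62% of the way to its product bond order, and C3-C7 has covered 54% of the way to its product bond order. The two breaking bonds have made 58% of their change in bond order on average, with a synchronicity of 0.94 at the transition state. As for the look of the saddle point, the blind forecast that the transition state would be central holds: this is a central transition state.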